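`CC[C:1](C)=[N+:2]=[N-:5].COC(=O)C[C:9]#[CH:3]`

The bonds that have to be made are C1-C9 and N5-C3, in `CC[C:1](C)=[N+:2]=[N-:5].COC(=O)C[C:9]#[CH:3]>>CC[C@@:1]1(C)[N:2]=[N:5][CH:3]=[C:9]1CC(=O)OC`. The step drawn here, read from left to right, is a 1,3-dipolar cycloaddition of a diazo compound to an alkyne.

Two molecules stand on the left. The diazo compound `CC[C:1](C)=[N+:2]=[N-:5]` has its diazo unit on C1, a carbon that also carries a methyl group and an ethyl group. The chain of that unit runs C1, N2, N5, with a formal plus charge on N2 and a formal minus charge on N5. The partner `[CH:3]#[C:9]CC(=O)OC` is a terminal alkyne: C3 is the end carbon and carries the one alkyne hydrogen, while C9 is the inner carbon and carries a methylene group leading to a methyl ester.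

One molecule stands on the right, `CC[C@@:1]1(C)[N:2]=[N:5][CH:3]=[C:9]1CC(=O)OC`, with a five-membered ring made of C1, N2, N5, C3 and C9. The new bond C1-C9 joins the diazo carbon to the inner alkyne carbon, and the new bond N5-C3 joins the end nitrogen to the end alkyne carbon. C1-N2 drops to a single bond. C9-C3, a triple bond on the left, is drawn as a double bond on the right. Both formal charges are gone, and no atom leaves. C1 now carries four different groups and is drawn with one configuration.

The two reaction energies told here are taken between the separate, relaxed molecules of the two sides, as the product side's energy less the reactant side's; a single level serves throughout, B3LYP-D3(BJ)/def2-SVP in the gas phase, for geometries and harmonic frequencies too; the class is one in which two molecules become one; 298.15 K, every species an ideal gas at 1 atm. For this step the calculation gives a reaction energy of -59.6 kcal/mol in electronic energy and of -39.0 kcal/mol in free energy: its correction is +20.6 kcal/mol. By itself the entropy term is +16.8 kcal/mol: of two molecules' translation and rotation only one molecule's is left in the product; the rest of the correction, +3.8 kcal/mol, is zero-point energy and thermal enthalpy. Over 22,021 computed steps of every class in which two molecules become one (up to 28 non-hydrogen atoms), the corrections have their median at +18.1 kcal/mol; +16.1 kcal/mol to +19.7 kcal/mol holds four in five; where no class is known, add 18.1 kcal/mol to the electronic reaction energy and keep a margin of 2.0 kcal/mol. The margin is too narrow for some kinds of joining, though, whose correction is only about 15 kcal/mol. In this one class 479 steps are counted: median correction +17.6 kcal/mol, four fifths of them between +15.8 kcal/mol and +19.3 kcal/mol; this step's own correction lies over that range. With the class known, add 17.6 kcal/mol to a further step's electronic reaction energy to get the one in free energy, with a margin of 1.8 kcal/mol, as far as that range reaches from the median; such a margin covers the correction alone and says nothing of how accurate either reaction energy is. For this step the coarser estimate is -41.5 kcal/mol, the computed value -39.0 kcal/mol: 2.5 kcal/mol away, outside the coarser rule's margin of 2.0 kcal/mol. By the class's rule the estimate is -59.6 kcal/mol plus 17.6 kcal/mol, or -42.0 kcal/mol: a gap of 3.0 kcal/mol to the computed -39.0 kcal/mol, outside that rule's margin of 1.8 kcal/mol; here the coarser rule comes nearer.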